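`CO[C@H:7](C)[CH2:9][S@:1](C)=[O:8]`

You want the bonds that have to be made and broken, H7-O8, H7-C7 and C9-S1, and you read them off the reaction as drawn: `CO[C@H:7](C)[CH2:9][S@:1](C)=[O:8]>>CO[C:7](C)=[CH2:9].C[S:1][OH:8]`. As drawn, from left to right, this step is a sulfoxide syn elimination.

What is the reactant? It is one open-chain molecule, with no ring anywhere in it. Start at C7. This carbon bears four different things: a methoxy group, a methyl group, the hydrogen H7 and the methylene carbon C9. C9 is joined to C7 on one side and to S1 on the other, and it carries two hydrogens of its own. S1 is the sulfoxide sulfur, and it bears C9, a methyl group and the oxygen O8. You will see that C7 and S1 are both drawn as stereocentres.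

Now read along the chain from H7: C7, C9, S1, O8. H7 stands at one end of that chain and O8 at the other. Where does H7 end up? On O8: the H7-O8 bond forms, and H7-C7 breaks. And what happens at the sulfur? C9-S1 breaks, which parts the sulfur with its oxygen from the carbon skeleton. What about C7-C9? It rises to a double bond, while S1-O8 drops to a single bond. None of the bonds to the methoxy group or to the two methyl groups changes.

Two molecules come out of the one. In `[CH2:9]=[C:7](C)OC` the new feature is the double bond: C7 now bears just the methoxy and methyl groups beside it, and C9 is a terminal methylene. In `C[S:1][OH:8]` the new bond is the one that gives O8 its hydrogen, H7. Neither C7 nor S1 is drawn as a stereocentre any longer.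

B3LYP-D3(BJ)/def2-SVP, gas phase, for energies, geometries and harmonic frequencies alike; in this class one molecule passes through the saddle point, and both barriers count from the reactant at its lowest located minimum. Vibrations keep half a quantum each even at absolute zero: the zero-point energy; its change on the way to the saddle point goes into the barrier. A correction of -4.2 kcal/mol leads from 27.4 kcal/mol in electronic energy to 23.2 kcal/mol with zero-point energy. Four in five of 66 counted reactions of the class show a correction from -4.3 kcal/mol to -3.6 kcal/mol, median -4.0 kcal/mol. Among these reactions a correction of -4.0 kcal/mol brought the electronic barrier to the one with zero-point energy, within a margin of 0.4 kcal/mol, in at least four cases in five. Here: 23.4 kcal/mol with the median correction, 23.2 kcal/mol by the calculation: 0.2 kcal/mol apart, inside the margin. On the same geometries the more reliable ωB97M-V/def2-TZVP gives this step an electronic barrier of 39.7 kcal/mol.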